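Look at the reaction as drawn: `[CH:2]#[N+:6][CH2-:7].COC(OC)/[CH:8]=[CH:3]/C>>COC(OC)[C@@H:8]1[CH2:7][N:6]=[CH:2][C@H:3]1C`. In `[CH:2]#[N+:6][CH2-:7]`, N6 stands between C2 and the methylene end C7. The alkene `C/[CH:3]=[CH:8]/C(OC)OC` carries a methyl group on C3 and the dimethoxymethyl group on C8. Swap that group for propanoyl and you have the alkene `C/[CH:3]=[CH:8]/C(=O)CC`. What must happen in both cases? Two bonds form, C2-C3 and C7-C8, while C3-C8 drops to a single bond and C2-N6 drops from a triple to a double bond. The product holds a five-membered ring with one nitrogen in it.

Where does the change sit? It sits on C8, an atom that gains a bond. In one member C8 bears a saturated carbon with two methoxy groups, and in the other it bears a carbonyl carbon directly.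

What should that swap do to the barrier? The forecaster reasoned that the saturated dimethoxymethyl group could not conjugate with the alkene and that this alkene would be a sluggish partner. It reasoned that the propanoyl carbonyl would conjugate with the alkene and would pull down its acceptor orbital. The forecaster thought the pairing of C7 with C8 would waste part of that advantage. The forecaster expected the propanoyl member to have the lower barrier and expected a clear gap between the two.

Now to the calculation: what follows is electronic energy at ωB97M-V/def2-TZVP on geometries from B3LYP-D3(BJ)/def2-SVP in the gas phase, with each barrier counted from the separated molecules, wherever nothing else is named. The blind forecast that the propanoyl member would have the lower barrier holds: the barrier in electronic energy above the separated molecules at ωB97M-V/def2-TZVP//B3LYP-D3(BJ)/def2-SVP in the gas phase for the dimethoxymethyl member, 6.4 kcal/mol, is higher than that for the propanoyl member, 2.1 kcal/mol. As to the size, the blind forecast of 3.0 kcal/mol for the gap by which the propanoyl member would lie below the other, both barriers taken in electronic energy above the separated molecules at ωB97M-V/def2-TZVP//B3LYP-D3(BJ)/def2-SVP in the gas phase, came out 1.3 kcal/mol too small, which counts as a hit. Read across the pair, the barrier in electronic energy above the separated molecules at ωB97M-V/def2-TZVP//B3LYP-D3(BJ)/def2-SVP in the gas phase of the propanoyl member lies 4.3 kcal/mol below that of the dimethoxymethyl member.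

Now take the transition states. Which bond do you ask about? Start with C7-C8, the new bond at the carbon with the changed group. C7-C8 at the transition state of the dimethoxymethyl member, 2.45 Å, is shorter than that bond at the transition state of the propanoyl member, 2.77 Å. For the progress of each bond you need a scale, and here bond orders are Wiberg bond orders in the IAO basis, at B3LYP-D3(BJ)/def2-SVP. On that scale, the share of its change in bond order that C7-C8 has made at the transition state of the propanoyl member, 15%, is smaller than that at the transition state of the dimethoxymethyl member, 24%.

Now go to C2-C3, at the methyl-bearing carbon. C2-C3 at the transition state of the dimethoxymethyl member, 2.42 Å, is longer than that bond at the transition state of the propanoyl member, 2.26 Å. Its progress comes next: the share of its change in bond order that C2-C3 has made at the transition state of the dimethoxymethyl member, 25%, and that at the transition state of the propanoyl member, 29%, are about the same.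

What about each member on its own? At the transition state of the dimethoxymethyl member, C2-C3 and C7-C8 are about equally far along. In the other member, C7-C8 at the transition state of the propanoyl member, 2.77 Å, is longer than C2-C3, 2.26 Å. And the position along the path? The transition state is early in both members.

Where does the step end? The reaction energy in electronic energy between the separate, relaxed molecules of the two sides at ωB97M-V/def2-TZVP//B3LYP-D3(BJ)/def2-SVP in the gas phase for the dimethoxymethyl member, -78.0 kcal/mol, is lower than that for the propanoyl member, -73.7 kcal/mol.

Does the barrier go along with the C7-C8 distance at the transition state?

In this pair the lower barrier in electronic energy above the separated molecules at ωB97M-V/def2-TZVP//B3LYP-D3(BJ)/def2-SVP in the gas phase goes with the longer C7-C8 distance at the transition state.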